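The bonds to be made and broken can be read off `[CH:8]#[N+:1][CH2-:3].COC(=O)[C:5]#[C:9]C(F)(F)F>>COC(=O)[C:5]1=[C:9](C(F)(F)F)[CH:8]=[N:1][CH2:3]1`: C8-C9 and C3-C5 are new bonds, and no bond between the labelled atoms breaks outright. C8-N1 drops from a triple to a double bond, and C9-C5 drops from a triple to a double bond as well. N1-C3 is drawn as a single bond on both sides of the arrow. The step drawn here, read from left to right, is a 1,3-dipolar cycloaddition of a nitrile ylide to an alkyne.

One partner is `[CH:8]#[N+:1][CH2-:3]`, a chain of three heavy atoms: C8, N1 and C3. C8 is the carbon at one end; it carries one hydrogen and is triply bonded to N1. N1 stands in the middle, bears the formal positive charge and has no hydrogen. C3 is the other end, a methylene carbon with two hydrogens and the formal negative charge. The other partner is `COC(=O)[C:5]#[C:9]C(F)(F)F`, whose triple bond joins C5 and C9. C5 carries the methyl ester group, with the carbonyl carbon bonded directly to C5. C9 carries the trifluoromethyl group, with its carbon bonded directly to C9. Neither alkyne carbon bears a hydrogen.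

The step joins the two ends of the ylide to the two alkyne carbons. C8, the end with the hydrogen, bonds to C9, the carbon with the trifluoromethyl group. C3, the methylene end, bonds to C5, the carbon with the ester group. At the saddle point the reacting atoms C8, N1, C3, C5 and C9 form a ring of five atoms. The product is `COC(=O)[C:5]1=[C:9](C(F)(F)F)[CH:8]=[N:1][CH2:3]1`, which carries no formal charges. Its ring runs from C5 through C9, C8, N1 and C3 back to C5, and holds four carbons and one nitrogen. C9-C5 is the carbon-carbon double bond of this ring and C8-N1 its carbon-nitrogen double bond. C3 remains a methylene carbon and now stands between N1 and C5. The ester group stays on C5 and the trifluoromethyl group on C9, and C8 keeps its hydrogen between C9 and N1.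

At B3LYP-D3(BJ)/def2-SVP in the gas phase: electronic energies, counted from the complex of the two partners; a bond's progress is the share made of its change in Wiberg bond order between the path's two ends. 1.1 kcal/mol up to the saddle point, -95.0 kcal/mol from end to end of the path. The saddle point in numbers: C8-C9 2.38 Å (bond order 0.19) and C3-C5 2.80 Å (bond order 0.10). At the saddle point the two forming bonds have come 11% of their way on the mean; its class, 46 steps computed alike, has a median of 16%, with eight of ten from 14% to 20%: this step lies under the lower end of that span. Of these steps the half with a reaction energy of -91.5 kcal/mol or under has its saddle points at a median of 16%, the other half at 17%: within a point of each other: in this class the two halves do not part; this step is of the more downhill half. Three classes computed alike, in the order of their median reaction energies, each with that median and with the median of how far the bonds have come at its saddle points: this step's own class, 46 steps: -91.5 kcal/mol, 16%; 94 steps of the kind a six-electron ring closure of a dienylketene to a cyclohexa-2,4-dienone: -28.2 kcal/mol, 28%; 509 steps of the kind a Cope rearrangement: -2.0 kcal/mol, 49%. On a next step of this step's class allow for 4 points to either side of the class's median: eight of ten or more of its steps lie within that.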